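How high is the barrier when an aryl group on a neutral palladium centre passes to an alkene held on the same metal? The step reads `[Pd:1]<-1([c:2]2cccc(Cl)c2[C@H]2CC(=NN2)c2ccc(cc2)OC)([Br:4])(<-[P:5](C)(C)c2ccccc2)<-[CH2:6]=[CH2:3]1>>[Pd:1]<-1<-2([Br:4])([CH2:3][CH2:6][c:2]13c(c(cc[cH]32)Cl)[C@@H]1NN=C(C1)c1ccc(OC)cc1)<-[P:5](c1ccccc1)(C)C`. In kind, the step is an insertion of an alkene into a bond between palladium and an aryl carbon. An arrow in the drawing shows a ligand atom that lends electrons to the metal, and arrows from neighbouring carbons stand for one side-on hold. At the start Pd1 bears dimethylphenylphosphine and bromide, beside the aryl ring on C2 and the alkene C3-C6. That aryl ring carries a pyrazoline ring on one ortho carbon and chlorine on the meta carbon next to it. The pyrazoline ring holds a nitrogen-hydrogen group beside its attachment carbon, and its carbon-nitrogen double bond starts from a carbon bearing a methoxyphenyl group. The coordinates and energies stem from a neural network potential, OrbMol v2. In the drawing C2-C6 forms while Pd1-C6 breaks, Pd1-C2 loosens, Pd1-C3 becomes a σ bond and C3-C6 drops from a double to a single bond. In the end form the chain C3-C6 runs from Pd1 to C2, completing a ring through Pd1, C3, C6 and C2. On Pd1, C2 lies opposite Br4 at the start and C3 opposite P5 at the end, and no rearranged form was examined. The alkene starts near the plane of the other ligands, so no turn from an upright form is in the barrier. The ring that moved stays on Pd1 at the end, side-on through C2 and its neighbour.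

The forecaster saw the drawing, the kind of step, the method and a note on the starting form, and no number. The forecaster read the metal as a neutral square-planar centre with the aryl carbon opposite bromide, which left the alkene beside that carbon and opposite the phosphine, an arrangement it judged already suited to migration. It took the bond from the metal to the aryl carbon to begin at an ordinary length, with no strongly donating ligand competing from the far side. A neutral bromide complex, it reasoned, held the alkene fairly well and left it less electrophilic than a cationic analogue did, so it placed the barrier above the values typical of cations. The forecaster judged that the aryl, which it mistakenly took to be flanked by chlorine as well as the bulky pyrazoline ring (the chlorine is in fact meta to C2), sat roughly perpendicular to the plane and had to tilt toward C6 at some cost in strain, yet that its departure relieved crowding around the metal. A weak contact between the nitrogen-hydrogen group and bromide seemed likely to favour the start slightly and to survive in part, while the small phosphine added little hindrance, and these effects appeared roughly to cancel. For the saddle point it pictured an ordinary ring-like arrangement, with C2 still well attached to the metal and stretched only a little. It reasoned that the contact kept between the metal and the ipso carbon in the product supported that limited stretch.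

The computed path runs from the first minimum through the transition state to the second minimum. C2-C6 stands at 1.94 Å in the transition state, against 2.76 Å in the first minimum and 1.53 Å in the second minimum, and on C2-C6 in the transition state the forecaster gave 2.03 Å, which is 0.09 Å too long. Pd1-C2 is 2.03 Å in the first minimum and 2.13 Å at the transition state; for Pd1-C2 at the saddle the guess was 2.11 Å, 0.02 Å too short. At the transition state Pd1-C6 measures 2.34 Å; it is 2.38 Å in the first minimum and 2.72 Å in the second minimum. At the saddle point Pd1-C3 is 2.07 Å, in the second minimum 2.03 Å. C3-C6 passes from 1.35 Å in the first minimum to 1.43 Å at the transition state and to 1.52 Å in the second minimum. In the first minimum Pd1-P5 is 2.28 Å, at the saddle point 2.35 Å, in the second minimum 2.43 Å. Pd1-Br4 runs from 2.55 Å in the first minimum to 2.49 Å at the transition state and to 2.46 Å in the second minimum. OrbMol v2 aims to copy ωB97M-V/def2-TZVPD, and a small network trained at that level on similar steps corrected its electronic energies. The angle P5-Pd1-Br4 goes from 89° in the first minimum to 91° at the saddle point and to 93° in the second minimum. Gas-phase electronic energy is meant, measured from the starting form. The step carries a 16.1 kcal/mol barrier. The barrier belongs to a single starting conformer. The end lies at -0.7 kcal/mol against the start, which counts as level. For the barrier the guess was 20.0 kcal/mol, 3.9 kcal/mol too high.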